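Look at the reaction as drawn, and begin with what stands on the atoms that react: `Clc1ccc[c:9]([B:2]2OCCO2)c1.C[C:7](=[O:1])[OH:6]>>Clc1ccc[cH:9]c1.C[C:7]([O:1][B:2]1OCCO1)=[O:6]`. What sits on C9? It is a carbon of a benzene ring, and it carries the boron atom B2 in place of a hydrogen. One ring carbon lies between C9 and the carbon that bears the chlorine. What sits on B2? You count three bonds: one to C9 and two to the oxygens of a five-membered ring, which closes through two methylene groups. Now turn to the partner, acetic acid. Its C7 carries a methyl group, a doubly bonded oxygen, O1, and a hydroxyl oxygen, O6, and H6 stands on O6.

Now read across the arrow. Where does H6 end up? You find it on C9, which gives chlorobenzene, `Clc1ccc[cH:9]c1`. Where does B2 end up? You find it on O1, in the other product, `C[C:7](=[O:6])[O:1][B:2]1OCCO1`, with the boron ring intact and an acetate group on boron. How many bonds change? Two bonds form, B2-O1 and C9-H6. Two break, B2-C9 and H6-O6. At the acid's carbon, C7-O1 drops to a single bond and O6-C7 rises to a double bond, so the two oxygens trade roles. Notice that the acid reaches both ends of the bond that breaks: O1 goes to B2 and H6 goes to C9 in the same step. Trace the loop with your finger: C9, B2, O1, C7, O6, H6, and back to C9. At the saddle point these reacting atoms form a ring of six atoms. How high is the pass over that saddle point?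

No structure was relaxed in a solvent: each number there rests on single points at the gas-phase geometries and is set against the gas phase; energies are electronic, at B3LYP-D3(BJ)/def2-SVP, the barrier counted from the complex of the two partners; 0.5 kcal/mol or less counts as about the same. The calculation gives this step a barrier of 27.0 kcal/mol in the gas phase. The conductor-like model lowers the barrier by 1.6 kcal/mol in acetonitrile and lowers it by 0.9 kcal/mol in toluene. The chlorine stands on its ring carbon on both sides of the arrow. SMD lowers the barrier by 1.9 kcal/mol in acetonitrile and lowers it by 0.9 kcal/mol in toluene. The five-membered ring on boron likewise stands intact on both sides. Which of the two continuum models is used, the conductor-like one or SMD, moves the barrier by no more than 0.5 kcal/mol for either solvent. The charges are IAO charges. As drawn, C9 is the ring carbon that bears boron, B2 the boron, H6 the acid's hydrogen, and C7, O1 and O6 the acid's carbon and its two oxygens; the bonds that change at them are B2-O1 and C9-H6, which form, B2-C9 and H6-O6, which break, and C7-O1 and O6-C7, which change their order. The named atoms bear about as much charge, whatever its sign, at the transition state as at the reactant end of the path. Take 100 steps computed alike whose named atoms bear about as much charge, signs aside, at the transition state: acetonitrile in the conductor-like model lowers the barrier in 46 of them, leaves it about the same in 36 and raises it in 18; this step is among the 46 with the lower barrier; in SMD acetonitrile lowers this step's barrier.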